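A: Here is the step: `C[C@@H:6]1[CH2:9][C:3](c2c(F)c(F)c(F)c(F)c2F)=[N:5]1>>C/[CH:6]=[N:5]/[C:3](c1c(F)c(F)c(F)c(F)c1F)=[CH2:9]`. Start on the left. The reactant is a four-membered ring. C6 carries a methyl group and one hydrogen, C9 is a methylene between C6 and C3, and C3 bears the pentafluorophenyl ring and a double bond to N5.

B: And on the right?

A: An open chain runs from C6 through N5 to C3, and C9 is now a terminal methylene. The methyl group stays on C6 and the pentafluorophenyl ring stays on C3. C9-C6 breaks. C9-C3 rises to a double bond, N5-C6 rises to a double bond, and C3-N5 drops to a single bond.

A: The step drawn here, read from left to right, is a four-electron ring opening of a 1-azetine.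

B: Then the questions are plain. How high is the barrier for this change? From which point is it counted? What happens to the number on the same geometries at other levels?

A: Energies are given in electronic energy at ωB97M-V/def2-TZVP//B3LYP-D3(BJ)/def2-SVP in the gas phase, unless something else is named, and a barrier is counted from the reactant at its lowest located minimum. For this step the calculation gives a 35.0 kcal/mol barrier in electronic energy above the reactant at its lowest located minimum at ωB97M-V/def2-TZVP//B3LYP-D3(BJ)/def2-SVP in the gas phase.

B: The path also has a minimum at its reactant end. What does a count from that point give?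

A: That end of the path carries a 35.0 kcal/mol barrier in electronic energy above the minimum at the reactant end of the path at ωB97M-V/def2-TZVP//B3LYP-D3(BJ)/def2-SVP in the gas phase.

B: Now keep the geometries and change the level. What comes out for each one?

A: On the geometries optimised at B3LYP-D3(BJ)/def2-SVP, the saddle point's and those of the minima on both sides, the barrier in electronic energy above the reactant at its lowest located minimum in the gas phase comes to 32.6 kcal/mol at B3LYP-D3(BJ)/def2-SVP, 36.9 kcal/mol at M06-2X/6-31G(d), 34.1 kcal/mol at PBE0-D3(BJ)/def2-TZVP, 36.2 kcal/mol at ωB97X-D/def2-TZVP and 35.0 kcal/mol at ωB97M-V/def2-TZVP.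

B: Take the shifts one at a time, against the level of the geometries themselves.

A: Set against B3LYP-D3(BJ)/def2-SVP, M06-2X/6-31G(d)//B3LYP-D3(BJ)/def2-SVP raises the barrier, counted from the reactant at its lowest located minimum, by 4.2 kcal/mol, both in electronic energy in the gas phase. Next, set against B3LYP-D3(BJ)/def2-SVP, PBE0-D3(BJ)/def2-TZVP//B3LYP-D3(BJ)/def2-SVP raises the barrier, counted from the reactant at its lowest located minimum, by 1.5 kcal/mol, both in electronic energy in the gas phase. Then, set against B3LYP-D3(BJ)/def2-SVP, ωB97X-D/def2-TZVP//B3LYP-D3(BJ)/def2-SVP raises the barrier, counted from the reactant at its lowest located minimum, by 3.5 kcal/mol, both in electronic energy in the gas phase.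

B: And where does the step lead, once the chain is open?

A: The step has a reaction energy in electronic energy between the minima at the two ends of the path at ωB97M-V/def2-TZVP//B3LYP-D3(BJ)/def2-SVP in the gas phase that comes to -2.2 kcal/mol. It also has a reaction energy in electronic energy between the minima at the two ends of the path at B3LYP-D3(BJ)/def2-SVP in the gas phase that comes to -5.0 kcal/mol.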